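`N#C[C:8](C#N)=[CH:4][CH2:1][N:9]=[N+:2]=[N-:7]>>N#C[C:8](C#N)([CH:4]=[CH2:1])[N:7]=[N+:2]=[N-:9]`

`CC(=O)OC[C:8](COC(C)=O)=[CH:4][CH2:1][N:9]=[N+:2]=[N-:7]>>CC(=O)OC[C:8](COC(C)=O)([CH:4]=[CH2:1])[N:7]=[N+:2]=[N-:9]`

The two reactions shown share their class: either one, taken from left to right as drawn, is a [3,3]-sigmatropic shift of an allylic azide (Winstein rearrangement).

The single change between the two structures is the pair of like groups on C8: the cyano member carries two cyano groups there, the acetoxymethyl member two acetoxymethyl groups. On the left-hand side of each reaction stands an open-chain allylic azide: C8 is double-bonded to C4, C4 is joined to the methylene carbon C1, and C1 bears the azide chain through N9, with N2 at the centre of that chain and N7 at its free end. On the right-hand side stands an isomer: the azide chain sits on C8, with N7 as its attached atom and N9 as its free end, and C4 and C1 make up a vinyl group on C8. The right-hand side has one new bond, N7-C8, which forms, and N9-C1 breaks. C4-C8 drops to a single bond and C1-C4 rises to a double bond. These changes belong to both members alike. The changed groups stand directly on C8, an atom whose bonds change, on both sides of each reaction. In the cyano member, each group is joined to C8 through its cyano carbon; in the acetoxymethyl member, each is joined through a methylene carbon, which carries the ester oxygen.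

Reaction energies are ranked with their signs, the more negative being the lower, and not ranked at 1.0 kcal/mol or less apart; the four numbers rest on the structures optimised in the gas phase; one definition serves both members: right-hand side less left-hand side, taken between the reactant and the product, each at its lowest located minimum; the reaction energies compared are electronic ones, from the single level B3LYP-D3(BJ)/def2-SVP.

In the gas phase, 14.6 kcal/mol is computed as the reaction energy of the cyano member, -0.9 kcal/mol as that of the acetoxymethyl member: a difference of 15.5 kcal/mol, and the acetoxymethyl member lies lower.

For the reaction energy in a conductor-like polarizable continuum model of acetonitrile the calculation returns 17.8 kcal/mol for the cyano member and 1.3 kcal/mol for the acetoxymethyl member; the acetoxymethyl member's reaction energy is the lower of the two, by 16.5 kcal/mol.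

On paper, the acetoxymethyl member's reaction forwards and the cyano member's backwards add up to an exchange, whose energy is the acetoxymethyl member's reaction energy less the cyano member's.

From the gas phase to the conductor-like model of acetonitrile, +3.2 kcal/mol is the shift of the cyano member's reaction energy and +2.2 kcal/mol that of the acetoxymethyl member's; the difference was -15.5 kcal/mol and becomes -16.5 kcal/mol: a change of 1.0 kcal/mol.

In this class, where 71 pairs of 50 reactions are counted, this change of medium shifts a reaction energy by 0.6 kcal/mol and the difference within a pair by 0.6 kcal/mol, median sizes; in eight pairs out of ten the difference changes by at most 1.5 kcal/mol; of 51 pairs with a lower member in the gas phase, that member is still the lower in the conductor-like model of acetonitrile in 49, the other one in none, and the call is too close in 2; this pair is part of that count.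

For one more pair from the class, the difference in the gas phase serves as the estimate in the conductor-like model of acetonitrile, to within 1.5 kcal/mol eight times out of ten; the ranking is kept in 49 of 51 ranked pairs; for a single reaction energy the median shift, 0.6 kcal/mol, is not above the 0.6 kcal/mol by which a difference changes; agreement between the two settings is counted; the accuracy of the continuum model is a separate matter.

The rule, applied to this pair, misses by 1.0 kcal/mol, within the 1.5 kcal/mol allowed; in the gas phase as in the conductor-like model of acetonitrile, the lower reaction energy belongs to the acetoxymethyl member.

How often such an estimate holds was counted on some computed cases of the class; for further cases it may hold less often.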